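Read off `[N-:7]=[N+:3]=[O:2].O=C(OCc1ccccc1)[CH:9]=[CH2:6]>>O=C(OCc1ccccc1)[C@H:9]1[N:7]=[N:3][O:2][CH2:6]1`, the bonds to be made are O2-C6 and N7-C9, and no two atoms bonded on the left stand apart on the right.

The step drawn here, read from left to right, is a 1,3-dipolar cycloaddition of nitrous oxide to an alkene.

On the left stands nitrous oxide, an open chain of three atoms with N3 in the middle. N7, at one end, bears the formal negative charge, N3 bears the formal positive charge, and O2, at the other end, is drawn with a double bond to N3. Its partner is the benzyl ester of acrylic acid. The alkene unit of that ester is C6-C9: C6 is a methylene end, and C9 bears one hydrogen and the ester group, whose carbonyl carbon is attached directly to C9 and whose single-bonded oxygen carries the benzyl group.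

On the right stands one neutral molecule built on a five-membered ring, which runs from C9 through N7, N3, O2 and C6 and back to C9. The oxygen end of nitrous oxide is attached to the methylene end of the alkene, and the nitrogen end to the carbon that bears the ester group. O2-N3 drops to a single bond, and C6-C9 drops to a single bond. The ring has a double bond between N7 and N3, and the drawing carries no formal charges on this side. C9 is a stereocentre, drawn with one configuration, with N7 and C6 as its ring neighbours, and C6 is a ring methylene between O2 and C9.

The geometries come from B3LYP-D3(BJ)/def2-SVP and stay the same at both levels; the comparison is of electronic energies in the gas phase; reaction energies are differences between the separate, relaxed molecules of the two sides.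

For this step the calculation gives a reaction energy of 0.8 kcal/mol at B3LYP/def2-SVP and of -3.7 kcal/mol at B3LYP-D3(BJ)/def2-SVP: a shift of -4.5 kcal/mol; so the reaction energy changes sign with the level.

In this class, with 152 steps counted, the shift has its median at -5.1 kcal/mol; -6.3 kcal/mol to -3.9 kcal/mol holds eight of ten; this step, one of those counted, lies inside that span.

As to a further step of the class, the reaction energy at B3LYP-D3(BJ)/def2-SVP is estimated as the one at B3LYP/def2-SVP less 5.1 kcal/mol; 1.2 kcal/mol is the margin (how far that span reaches from its median); such a margin covers the move from one level to the other and says nothing of the error left at the second.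

Worked on this step, 0.8 kcal/mol less 5.1 kcal/mol makes -4.3 kcal/mol; the calculation at B3LYP-D3(BJ)/def2-SVP has -3.7 kcal/mol, a gap of 0.6 kcal/mol, inside the margin.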